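`Fc1ccc([N:4]=[N+:1]=[N-:6])cc1.COC[C:7]#[CH:3]>>COC[c:7]1[n:4](-c2ccc(F)cc2)[n:1][n:6][cH:3]1`

`Fc1ccc([N:4]=[N+:1]=[N-:6])cc1.CO[C:7]#[CH:3]>>CO[c:7]1[n:4](-c2ccc(F)cc2)[n:1][n:6][cH:3]1`

Each of the two reactions drawn here, read from left to right, is a 1,3-dipolar cycloaddition of an azide to an alkyne.

Both reactions start from the same azide: an aromatic ring with a fluorine on the carbon opposite the azide group. The azide is a chain of three nitrogens. N4 is bonded to the aromatic ring, N1 is the middle atom and carries the formal positive charge, and N6 is the end atom and carries the formal negative charge. The partner in each reaction is a terminal alkyne, with a hydrogen on C3 and a substituent on C7. Two new bonds form in each reaction, N4-C7 and N6-C3, and no bond is drawn as breaking. C3 and C7 stay bonded to each other and become neighbours in the new ring.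

The one thing changed is the group on C7, an atom that gains a bond. In the methoxymethyl member, C7 carries a methylene carbon, and that carbon carries the oxygen of a methyl ether. In the methoxy member, the oxygen is bonded directly to C7 and carries the methyl group.

Each product is a triazole, a five-membered ring made of N4, N1, N6, C3 and C7. The fluorinated aromatic ring stands on N4, the hydrogen on C3, and the methoxymethyl or methoxy group on C7, next to N4.

A barrier means, for both members, the height above the separated molecules; the kind of energy and the medium stay the same throughout: electronic energy, in the gas phase; the geometries come from B3LYP-D3(BJ)/def2-SVP for both levels; two barriers that lie 1.0 kcal/mol or less apart count as too close to call.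

At B3LYP-D3(BJ)/def2-SVP one finds a barrier of 10.1 kcal/mol for the methoxymethyl member and of 12.5 kcal/mol for the methoxy member: the two lie 2.4 kcal/mol apart, and the methoxymethyl member has the lower barrier.

The methoxymethyl member's barrier stands at 15.0 kcal/mol and the methoxy member's at 16.4 kcal/mol at B3LYP-D3(BJ)/def2-TZVP, a gap of 1.4 kcal/mol with the methoxymethyl member as the lower.

Between B3LYP-D3(BJ)/def2-SVP and B3LYP-D3(BJ)/def2-TZVP the two barriers move by +4.9 kcal/mol (the methoxymethyl member) and +3.9 kcal/mol (the methoxy member): the gap (the methoxy member's barrier less the methoxymethyl member's) goes from +2.4 kcal/mol to +1.4 kcal/mol and so moves by 1.0 kcal/mol.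

With 510 pairs of 385 reactions of this class counted, a single barrier moves by a median of 3.9 kcal/mol, the gap of a pair by a median of 0.3 kcal/mol, signs left aside; eight of ten gaps stay within 0.7 kcal/mol; the order that is called at B3LYP-D3(BJ)/def2-SVP, in 267 pairs, stands at B3LYP-D3(BJ)/def2-TZVP in 217, is turned round in 1 and is too close to call in 49; the count takes in this pair too.

With a further pair of the class in view, the gap at B3LYP-D3(BJ)/def2-TZVP is estimated as the gap at B3LYP-D3(BJ)/def2-SVP, plus or minus 0.7 kcal/mol in eight cases of ten; a single barrier is another matter: its median move, 3.9 kcal/mol, is at least twice the gap's, 0.3 kcal/mol; the 0.7 kcal/mol comes from the spread of the gaps' moves and says nothing of the error of either level.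

For this pair the gap's move is 1.0 kcal/mol: beyond the 0.7 kcal/mol that covers eight cases of ten; the methoxymethyl member has the lower barrier at B3LYP-D3(BJ)/def2-SVP and at B3LYP-D3(BJ)/def2-TZVP alike: the order holds.

How often such an estimate holds was counted on some computed cases of the class; for further cases it may hold less often.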